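Two bonds have to break in `C[C:2]1=[CH:8][CH:1]=[C:5](c2c(F)c(F)c(F)c(F)c2F)[CH2:6][S:3](=O)(=O)[CH2:9]1>>C[C:2](/[CH:8]=[CH:1]\[C:5](c1c(F)c(F)c(F)c(F)c1F)=[CH2:6])=[CH2:9].O=[S:3]=O`: C6-S3 and C9-S3. As drawn, from left to right, this step is a cheletropic loss of sulfur dioxide from a 2,7-dihydrothiepine 1,1-dioxide to a hexa-1,3,5-triene whose middle double bond is cis along the chain. And what has to be made? Look for a pair of atoms that is unbonded in the reactant and bonded in the product, and you will find none: each new double bond lies between two carbons that are already joined.

So what are you looking at on the left? You have a seven-membered ring of six carbons and one sulfur. S3 carries two doubly bonded oxygens and sits between two methylene carbons, C6 and C9, each with two hydrogens. From C6, your path round the ring reaches C5, which carries a phenyl ring with fluorine at all five free positions. C5 is double-bonded to C1. C1 and C8 are joined by a single bond, and each bears one hydrogen. C8 is double-bonded to C2, which bears a methyl group and is bonded to C9, closing the ring.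

And what is new on the right? S3 leaves as a separate molecule with its two oxygens, and the ring is open. C6-C5 rises to a double bond and C2-C9 rises to a double bond, which turns C6 and C9 into the two methylene ends of the chain. C1-C8 rises to a double bond. C5-C1 drops to a single bond, and C8-C2 drops to a single bond.

Electronic energies in the gas phase, barriers from the reactant at its lowest located minimum; both levels on geometries from B3LYP-D3(BJ)/def2-SVP. This step's barrier reads 35.6 kcal/mol at M06-2X/def2-TZVP and 38.3 kcal/mol at ωB97M-V/def2-TZVP, a move by +2.7 kcal/mol. The 109 steps of its class computed alike show +2.7 kcal/mol in the median for that change, eight of ten between +2.5 kcal/mol and +3.0 kcal/mol: this step lies inside that span. For a next step of this class computed alike, add the class's median to its barrier at M06-2X/def2-TZVP and allow 0.3 kcal/mol either way for the barrier at ωB97M-V/def2-TZVP: of the steps counted, eight of ten or more bear that out. Left as it stands, this step's 35.6 kcal/mol at M06-2X/def2-TZVP lies 2.7 kcal/mol from its barrier at ωB97M-V/def2-TZVP; the class's median added gives a sum of 38.3 kcal/mol, 0.0 kcal/mol away: within the allowance. This step is one of the 109 steps counted.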